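Start with what sits where. In `C[N:7]=[N+:6]=[N-:3]` the methyl group is on N7, N6 is the middle nitrogen, and N3 at the far end carries no group. In `c1cc([C:9]#[CH:2])ccn1` the two alkyne carbons differ: C9 holds the pyridine ring, attached at the ring carbon opposite the ring nitrogen, and C2 holds a hydrogen.

Two bonds form on each path, and there are two ways to line up the ends. The substituted carbon at terminal nitrogen path is `C[N:7]=[N+:6]=[N-:3].c1cc([C:9]#[CH:2])ccn1>>C[n:7]1[n:6][n:3][c:9](-c2ccncc2)[cH:2]1`, where N7-C2 forms and N3-C9 forms. The substituted carbon at substituted nitrogen path is `C[N:7]=[N+:6]=[N-:3].c1cc([C:9]#[CH:2])ccn1>>C[n:7]1[n:6][n:3][cH:2][c:9]1-c1ccncc1`, where N7-C9 forms and N3-C2 forms. Each product is a ring of five atoms: N7, N6, N3 and the two alkyne carbons. In `C[n:7]1[cH:2][c:9](-c2ccncc2)[n:3][n:6]1` C2 stands between N7 and C9, keeping the methyl group and the pyridine ring on atoms that are not bonded to each other. In `C[n:7]1[n:6][n:3][cH:2][c:9]1-c1ccncc1` N7 and C9 are bonded to each other, and the two groups stand on adjacent ring atoms.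

The forecaster mistakenly reasoned that N3 would be the more nucleophilic end of the azide and N7 the more electrophilic one, though in an azide the substituted nitrogen is the more nucleophilic end and the terminal nitrogen the more electrophilic. It argued that the pyridine ring would withdraw density from C9, and it wrongly thought that C9 would then be the better acceptor; such a ring makes the far carbon, C2, the better acceptor. The polarization that the forecaster assumed should pair N3 with C9 and N7 with C2. On the other path the methyl group and the pyridine ring should come together on adjacent atoms of the forming ring, at some cost in energy. The pyridine ring should also twist out of conjugation there, while it would stay nearly coplanar on the path that joins N3 to C9. The forecaster judged that the two effects would add. The forecaster expected that the substituted carbon at terminal nitrogen path would have the lower barrier, and it guessed at the size of the gap.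

Unless something else is named, an energy here is an electronic energy at ωB97M-V/def2-TZVP on geometries from B3LYP-D3(BJ)/def2-SVP in the gas phase and a barrier is counted from the separated molecules. On the ordering of the two paths, the blind forecast that the substituted carbon at terminal nitrogen path would have the lower barrier does not hold: the barrier in electronic energy above the separated molecules at ωB97M-V/def2-TZVP//B3LYP-D3(BJ)/def2-SVP in the gas phase on the substituted carbon at terminal nitrogen path, 19.5 kcal/mol, is higher than that on the substituted carbon at substituted nitrogen path, 18.4 kcal/mol. The blind forecast of 1.5 kcal/mol for the gap by which the substituted carbon at terminal nitrogen path would lie below the other, both barriers taken in electronic energy above the separated molecules at ωB97M-V/def2-TZVP//B3LYP-D3(BJ)/def2-SVP in the gas phase, came out 2.6 kcal/mol too large.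

In the calculation the barrier in electronic energy above the separated molecules at ωB97M-V/def2-TZVP//B3LYP-D3(BJ)/def2-SVP in the gas phase of the substituted carbon at substituted nitrogen path lies 1.1 kcal/mol below that of the substituted carbon at terminal nitrogen path. The substituted carbon at substituted nitrogen path is favoured over the substituted carbon at terminal nitrogen path, of the paths computed.

Now the transition states themselves. By bond order is meant the Wiberg bond order in the IAO basis, by charge the IAO charge, at B3LYP-D3(BJ)/def2-SVP. The transition state is early in both paths. On the substituted carbon at terminal nitrogen path the reacting atoms form a ring of five atoms at the transition state, and N7-C2 and N3-C9 are about equally far along at the transition state of the substituted carbon at terminal nitrogen path. Turning to the other path, at the transition state of the substituted carbon at substituted nitrogen path, N3-C2 and N7-C9 are about equally far along. Set side by side, the two paths are about the same in the mean share of their change in bond order that the two forming bonds have made, the charge on N7, the charge on N3 and the synchronicity, all at the transition state.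

The alkyne carbons are the next place to look: the calculation has C2 with a charge of -0.18 e at the transition state of the substituted carbon at terminal nitrogen path and C9 with a charge of -0.06 e. Its rival shows C2 with a charge of -0.20 e at the transition state of the substituted carbon at substituted nitrogen path and C9 with a charge of -0.02 e.

For the two products, the reaction energy in electronic energy between the separate, relaxed molecules of the two sides at ωB97M-V/def2-TZVP//B3LYP-D3(BJ)/def2-SVP in the gas phase on the substituted carbon at terminal nitrogen path, -77.0 kcal/mol, is lower than that on the substituted carbon at substituted nitrogen path, -74.5 kcal/mol. A second pair of barriers closes these notes: the barrier in electronic energy above the separated molecules at B3LYP-D3(BJ)/def2-SVP in the gas phase on the substituted carbon at terminal nitrogen path, 14.2 kcal/mol, is higher than that on the substituted carbon at substituted nitrogen path, 12.8 kcal/mol.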